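Start with what the drawing hands you: `C/[CH:1]=[CH:4]\OC(F)(F)F.CC(C)[C:8](=[O:7])[O:3][OH:9]>>C[C@@H:1]1[C@H:4](OC(F)(F)F)[O:9]1.CC(C)[C:8]([OH:7])=[O:3]`. Look at the alkene on the left. Its doubly bonded carbons are C1 and C4; C1 carries a methyl group, and C4 carries the oxygen of a trifluoromethoxy group. Now look at its partner. C8 carries an isopropyl group, the doubly bonded O7 and the singly bonded O3, and O3 is joined to O9, which carries H9.

What has to change? Compare the two sides atom by atom. On the right, O9 is bonded to C1 and C4, so C1-O9 and C4-O9 form, and the product holds a three-membered ring of two carbons and an oxygen. C1-C4 drops to a single bond. O9 loses both of its old partners: O9-O3 breaks and O9-H9 breaks. H9 moves to O7, so H9-O7 forms. Meanwhile O3-C8 rises to a double bond and C8-O7 drops to a single bond.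

As drawn, from left to right, this step is an epoxidation of an alkene by a peracid (the Prilezhaev reaction).

The saddle point and the minima on both sides were optimised at B3LYP-D3(BJ)/def2-SVP in gas phase, and every other level here is a single point on those structures. Two questions are open. How high is the barrier at each level, and how far does each number differ from that of the optimisation level?

What follows is electronic energy at B3LYP-D3(BJ)/def2-SVP in the gas phase wherever nothing else is named, with each barrier counted from the separated molecules.

So what is the height of the pass? The calculation finds a barrier of 12.8 kcal/mol at B3LYP-D3(BJ)/def2-SVP in the gas phase, in electronic energy, above the separated molecules. A single point on the optimised structures yields a barrier of 17.0 kcal/mol at B3LYP/def2-SVP//B3LYP-D3(BJ)/def2-SVP in the gas phase, in electronic energy, above the separated molecules. The next single point comes to a barrier of 17.7 kcal/mol at PBE0-D3(BJ)/def2-TZVP//B3LYP-D3(BJ)/def2-SVP in the gas phase, in electronic energy, above the separated molecules. The last one arrives at a barrier of 21.9 kcal/mol at ωB97X-D/6-311+G(d,p)//B3LYP-D3(BJ)/def2-SVP in the gas phase, in electronic energy, above the separated molecules.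

What about the far end of the step? Here the calculation has a -50.8 kcal/mol reaction energy at B3LYP-D3(BJ)/def2-SVP in the gas phase, in electronic energy, between the separate, relaxed molecules of the two sides. Beside it stands a -50.8 kcal/mol reaction energy at B3LYP/def2-SVP//B3LYP-D3(BJ)/def2-SVP in the gas phase, in electronic energy, between the separate, relaxed molecules of the two sides. The next entry is a -53.0 kcal/mol reaction energy at PBE0-D3(BJ)/def2-TZVP//B3LYP-D3(BJ)/def2-SVP in the gas phase, in electronic energy, between the separate, relaxed molecules of the two sides. The last one is a -54.8 kcal/mol reaction energy at ωB97X-D/6-311+G(d,p)//B3LYP-D3(BJ)/def2-SVP in the gas phase, in electronic energy, between the separate, relaxed molecules of the two sides.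

Now return to the barrier, and take the levels in the same order. What separates each one from the optimisation level?

From B3LYP-D3(BJ)/def2-SVP to B3LYP/def2-SVP//B3LYP-D3(BJ)/def2-SVP the barrier, counted from the separated molecules, rises by 4.2 kcal/mol; both barriers are in electronic energy in the gas phase. Next, from B3LYP-D3(BJ)/def2-SVP to PBE0-D3(BJ)/def2-TZVP//B3LYP-D3(BJ)/def2-SVP the barrier, counted from the separated molecules, rises by 4.9 kcal/mol; both barriers are in electronic energy in the gas phase. Finally, from B3LYP-D3(BJ)/def2-SVP to ωB97X-D/6-311+G(d,p)//B3LYP-D3(BJ)/def2-SVP the barrier, counted from the separated molecules, rises by 9.1 kcal/mol; both barriers are in electronic energy in the gas phase.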